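In the open-chain diene `C=[C:4]([CH:2]=[C:8](C)C)[N:1](C)N`, the reacting atom C8 carries two methyl groups at the end of the chain, and its neighbour C2 carries one hydrogen. The reacting atom N1 carries a methyl group and an amino group, and its third bond runs to C4, which also bears a methylene group through a double bond. The step as drawn is `C=[C:4]([CH:2]=[C:8](C)C)[N:1](C)N>>C=[C:4]1[CH-:2][C:8](C)(C)[N@@+:1]1(C)N`. Sorted by what happens to the bonds, this step stands with steps that start from one molecule, from a public data set, recomputed at one level, in which likewise a carbon-nitrogen bond forms and a carbon-carbon double bond becomes a single bond. In the steps of one class the same bonds change and the same ones share an atom; the members have at most 10 non-hydrogen atoms. In the reactant, N1 is a neutral nitrogen with three bonds, and the chain N1, C4, C2, C8 ends in the double bond between C2 and C8. The new bond N1-C8 joins that nitrogen to the dimethyl-bearing end of the double bond, and C8-C2 drops to a single bond. The product is a four-membered ring of N1, C4, C2 and C8. N1 now bears a formal positive charge beside its methyl and amino groups, C2 bears a formal negative charge, and C8 has become a saturated carbon bonded to N1, C2 and its two methyl groups. The two formal charges lie on ring atoms that are separated by C4 on one side and by C8 on the other, and the product as a whole is neutral. In this class one molecule passes through the saddle point; level, geometries and harmonic frequencies: B3LYP-D3(BJ)/def2-SVP, gas phase; both barriers count from the minimum at the reactant end of the path. To the electronic barrier is added the change in zero-point energy, the energy that a molecule's vibrations keep even at absolute zero. -2.0 kcal/mol: that is the correction of this step, whose barrier is 60.0 kcal/mol in electronic energy and 58.0 kcal/mol with zero-point energy. Counted over 77 of the class's steps, the correction has a median of -2.0 kcal/mol; the middle four fifths reach from -2.7 kcal/mol to -1.3 kcal/mol; the step told here lies inside that range. With only the electronic barrier of a further step in hand: take off 2.0 kcal/mol, keep 0.7 kcal/mol as margin; at least four of five counted steps lay inside. For this step the median correction gives 58.0 kcal/mol, the computed barrier 58.0 kcal/mol: a gap of 0.0 kcal/mol, inside the margin.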